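Start with what you can read off the drawing, the groups on and next to the reacting atoms: `[F:1][C:7][F:5].CC(C)(c1ccoc1)[C:4]#[CH:2]>>CC(C)(c1ccoc1)[C:4]1=[CH:2][C:7]1([F:1])[F:5]`. The step drawn here, read from left to right, is an addition of a singlet carbene to an alkyne (a cyclopropene forms). What sits on C7, the carbene carbon? Two fluorines, F1 and F5; C7 has those two bonds and no others. And the alkyne? C2 and C4 are its two carbons, joined by a triple bond. C2 is the terminal end and bears one hydrogen. C4 bears a quaternary carbon, which carries two methyl groups and a furan ring. That ring has four carbons and one oxygen, and it is joined through a ring carbon one atom away from the oxygen. Is any atom of the furan a reacting atom? None is. Which bonds change, then? Two bonds form, C7-C2 and C7-C4, and C7 is the atom common to both. C2-C4 drops to a double bond. What is new in the product? A ring of three carbons, in which C7 bears the two fluorines, C2 the hydrogen, and C4 the quaternary carbon with its methyl groups and furan. The two barriers are taken from the separated molecules; one level serves throughout, B3LYP-D3(BJ)/def2-SVP, for geometries and harmonic frequencies too; free energies are for ideal gases at 1 atm each, 298.15 K; in this class two molecules meet at the saddle point. The Gibbs free energy of activation is the electronic barrier plus the changes in zero-point energy and thermal enthalpy, plus the entropy term, which is minus the temperature times the change in entropy. This step has an electronic barrier of 5.7 kcal/mol; in free energy it stands at 17.0 kcal/mol: a correction of +11.3 kcal/mol. The entropy term alone comes to +11.1 kcal/mol: at the saddle point two molecules move as one unit, and free motion has turned into vibration. A median correction of +11.8 kcal/mol comes from 112 counted steps of the class; the range +10.7 kcal/mol to +12.6 kcal/mol covers four of five; the step told here lies inside that range. The rule to carry over: electronic barrier plus 11.8 kcal/mol gives the barrier in free energy, within 1.1 kcal/mol for at least four in five counted steps. Tried on this step: 5.7 kcal/mol and 11.8 kcal/mol add up to 17.5 kcal/mol; the calculation gives 17.0 kcal/mol: 0.5 kcal/mol off, inside the margin.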